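`COC[C@H:3]([CH3:1])[O:6][CH:8]=[O:5]`

A methoxymethyl group sits on C3, the carbon that bears the formate oxygen O6, and C1 next to it is a methyl carbon, in the reaction `COC[C@H:3]([CH3:1])[O:6][CH:8]=[O:5]>>COC[CH:3]=[CH2:1].[O:6]=[CH:8][OH:5]`.

The step drawn here, read from left to right, is an ester pyrolysis (syn elimination of an acid from a carboxylic or carbonic ester).

On the left stands one molecule, the formate ester `COC[C@H:3]([CH3:1])[O:6][CH:8]=[O:5]`, with C3 a stereocentre as drawn. On the right stand two molecules: the methyl allyl ether `[CH2:1]=[CH:3]COC` and formic acid `[O:6]=[CH:8][OH:5]`. Two bonds break: C3-O6, between the ester oxygen and its carbon skeleton, and H1-C1, at the methyl carbon. One bond forms, H1-O5, between that hydrogen and the carbonyl oxygen of the formate. C1-C3 rises to a double bond, the alkene of the ether. O6-C8 rises to a double bond and C8-O5 drops to a single bond, with O6 the carbonyl oxygen of the acid and O5 its hydroxyl oxygen. The reacting atoms C1, C3, O6, C8, O5 and H1 form a ring of six atoms at the transition state. On the product side C3 is an alkene carbon and no stereocentre.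

A reaction energy here is the product side's energy less the reactant side's, taken between the separate, relaxed molecules of the two sides; the class is one in which one molecule becomes two; a single level serves throughout, B3LYP-D3(BJ)/def2-SVP in the gas phase, for geometries and harmonic frequencies too. This step's reaction energy is 24.4 kcal/mol in electronic energy and 21.2 kcal/mol with zero-point energy: a correction of -3.2 kcal/mol. Every vibration keeps some energy even at absolute zero, its zero-point energy; where one molecule splits, some of its vibrations turn into translation and rotation of the two parts, which takes from the product side's zero-point energy. Over all 8,144 computed steps in which one molecule becomes two, whatever their class, none larger than 24 non-hydrogen atoms, the correction has a median of -3.8 kcal/mol, and four in five lie between -5.0 kcal/mol and -2.4 kcal/mol; for a step whose class is not counted, that gives: electronic reaction energy less 3.8 kcal/mol, margin 1.4 kcal/mol. The 226 steps counted for this class have their median correction at -3.0 kcal/mol, and four in five of the corrections lie between -3.5 kcal/mol and -2.4 kcal/mol; the step told here stands inside that range. On a further step of the class the estimate of the reaction energy with zero-point energy is its electronic reaction energy less 3.0 kcal/mol, give or take 0.6 kcal/mol, as far as that range reaches from the median; it is the correction's spread that the margin measures: how accurate the reaction energy is at this level is another matter. Here the rule by the count of molecules yields 20.6 kcal/mol and the calculation 21.2 kcal/mol: a gap of 0.6 kcal/mol, inside that rule's margin of 1.4 kcal/mol. The class's rule on this step: 24.4 kcal/mol less 3.0 kcal/mol gives 21.4 kcal/mol, 0.2 kcal/mol from the computed 21.2 kcal/mol, inside the class's margin of 0.6 kcal/mol; on this step the class's rule is the closer of the two.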